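`[CH3:8][OH:1].C/[N:7]=[CH:6]/c1ccccc1Cl>>[CH2:8]=[O:1].C[NH:7][CH2:6]c1ccccc1Cl`

`[CH3:8][OH:1].COC(=O)c1ccc(/[CH:6]=[N:7]/C)cc1>>[CH2:8]=[O:1].COC(=O)c1ccc([CH2:6][NH:7]C)cc1`

Each of the two reactions drawn here, read from left to right, is an uncatalysed transfer of two hydrogens from an alcohol to an imine.

The single change between the two structures is the aryl ring on C6: a 2-chlorophenyl ring in the 2-chlorophenyl member, a 4-(methoxycarbonyl)phenyl ring in the 4-(methoxycarbonyl)phenyl member. Everything else in the drawings is shared, so the bond changes get told once.

The alcohol is methanol: O1 carries H1, and C8 carries H8 plus two further hydrogens. The imine has a double bond between C6 and N7, a methyl group on N7, and one hydrogen and the aryl ring on C6.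

Two bonds break: H8-C8 and O1-H1. Two bonds form: H8-C6 and H1-N7. Carbon gives hydrogen to carbon here, and oxygen gives hydrogen to nitrogen. C8-O1 rises to a double bond. C6-N7 drops to a single bond.

Now where the change sits. The ring is bonded directly to C6, the atom that gains the bond to H8. In the 2-chlorophenyl member, the chlorine stands on the ring carbon next to the one bonded to C6. In the 4-(methoxycarbonyl)phenyl member, the methyl ester stands para to that carbon, at the far side of the six-membered ring. Neither the chlorine nor the ester has a bond that forms or breaks.

Products: formaldehyde in both members, plus a secondary amine in which N7 carries the former H1 and the methyl group, and C6 is a methylene carbon bearing the intact ring.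

All barriers here come from one level, B3LYP-D3(BJ)/def2-SVP, in the gas phase; a barrier means, for both members, the height above the separated molecules; at 1.0 kcal/mol or less a gap counts as too close to call; the geometries come from B3LYP-D3(BJ)/def2-SVP for both kinds of energy, the harmonic frequencies from the same level; 298.15 K and 1 atm, ideal gas, are the conditions of the free energies; the free energy, unlike the electronic energy, counts that two separate molecules give up free motion to reach one saddle point.

For the 2-chlorophenyl member the barrier in electronic energy is 19.7 kcal/mol, for the 4-(methoxycarbonyl)phenyl member it is 21.1 kcal/mol; between the two lies a gap of 1.4 kcal/mol, the 2-chlorophenyl member being the lower.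

The 2-chlorophenyl member's barrier stands at 30.0 kcal/mol and the 4-(methoxycarbonyl)phenyl member's at 31.0 kcal/mol in free energy; the gap, 1.0 kcal/mol, is too close to call.

The 2-chlorophenyl member's barrier moves by +10.3 kcal/mol from electronic energy to free energy, the 4-(methoxycarbonyl)phenyl member's by +9.9 kcal/mol; the 4-(methoxycarbonyl)phenyl member's barrier less the 2-chlorophenyl member's makes a gap of +1.4 kcal/mol before the change and of +1.0 kcal/mol after, a move of 0.4 kcal/mol.

For the 192 pairs counted in this class, which 189 reactions make up, barriers move by 10.4 kcal/mol in the median, gaps by 0.4 kcal/mol, each taken without its sign; in eight of ten pairs the gap moves by 1.0 kcal/mol at most; 103 of the pairs have a gap that is called in electronic energy: in free energy the order is kept in 88 of these, turned round in none and too close to call in 15; this pair is one of those counted.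

For a further pair of this class, the estimate of the gap in free energy is the gap in electronic energy, to within 1.0 kcal/mol in eight cases of ten; a single barrier is another matter: its median move, 10.4 kcal/mol, is at least twice the gap's, 0.4 kcal/mol; the 1.0 kcal/mol comes from the spread of the gaps' moves and says nothing of the error of the harmonic treatment.

This pair's own move of the gap, 0.4 kcal/mol, lies within the 1.0 kcal/mol that covers eight cases of ten; and the order that is called in electronic energy cannot be called in free energy.

How often such an estimate holds was counted on some computed cases of the class; for further cases it may hold less often.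

Outside that comparison, on the same geometries, the more reliable ωB97M-V/def2-TZVP gives electronic barriers of 29.9 kcal/mol for the 2-chlorophenyl member and 31.3 kcal/mol for the 4-(methoxycarbonyl)phenyl member.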